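Let us put the structures on the board and read them before we reach for any energy. We start from `c1ccc([C:3]#[N+:6][S-:8])cc1.C[Se][CH:7]=[CH2:2]>>C[Se][C@H:7]1[C:3](c2ccccc2)=[N:6][S:8][CH2:2]1`. On one side stands the nitrile sulfide `[S-:8][N+:6]#[C:3]c1ccccc1`, with its phenyl group on C3, N6 in the middle and S8 at the far end. On the other side stands the alkene `[CH2:2]=[CH:7][Se]C`: C7 carries the methylseleno group and C2 is a plain methylene end. We draw C3-C7 as a new bond, and S8-C2 closes the ring. C7-C2 drops to a single bond, while C3-N6, triple as drawn, stands double in the product. The product is the five-membered ring `C[Se][C@@H]1CSN=C1c1ccccc1`.

Now we make the one change and draw the second reaction, `c1ccc([C:3]#[N+:6][S-:8])cc1.C[CH:7]=[CH2:2]>>C[C@H:7]1[C:3](c2ccccc2)=[N:6][S:8][CH2:2]1`. The nitrile sulfide stays as it was, and the alkene is now `[CH2:2]=[CH:7]C`. A methyl group takes the place of the methylseleno group on C7, directly on an atom that takes up a new bond.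

What would one expect from these drawings alone? The forecaster pictured methyl as a weak donor that would raise the occupied frontier orbital of the alkene only slightly. It judged the selenium lone pairs to be high-lying and diffuse, and it reasoned that they would make the alkene considerably more electron-rich. The frontier gap should then narrow. The forecaster thought that a contact between selenium and the phenyl group on C3 would add dispersion stabilization. It expected the size of the methylseleno group beside C3 to offset part of the electronic gain. The forecaster concluded that the methylseleno member should have the lower barrier by a moderate margin.

Energies are given in electronic energy at ωB97M-V/def2-TZVP//B3LYP-D3(BJ)/def2-SVP in the gas phase and a barrier is counted from the separated molecules, unless something else is named. The blind forecast that the methylseleno member would have the lower barrier holds: the barrier in electronic energy above the separated molecules at ωB97M-V/def2-TZVP//B3LYP-D3(BJ)/def2-SVP in the gas phase for the methyl member, 10.7 kcal/mol, is higher than that for the methylseleno member, 9.3 kcal/mol. On the size of the gap, the blind forecast of 2.5 kcal/mol for the gap by which the methylseleno member would lie below the other, both barriers taken in electronic energy above the separated molecules at ωB97M-V/def2-TZVP//B3LYP-D3(BJ)/def2-SVP in the gas phase, came out 1.1 kcal/mol too large, which counts as a hit. Going from one member to the other, the barrier in electronic energy above the separated molecules at ωB97M-V/def2-TZVP//B3LYP-D3(BJ)/def2-SVP in the gas phase of the methylseleno member lies 1.4 kcal/mol below that of the methyl member.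

Now we turn to the transition states. Bond orders are Wiberg bond orders in the IAO basis, at B3LYP-D3(BJ)/def2-SVP. The changed group stands on C7, and the bond to ask about is C3-C7. Then we go across the ring to S8-C2. The two members are about the same in the mean share of their change in bond order that the two forming bonds have made, the share of its change in bond order that C3-C7 has made, the share of its change in bond order that S8-C2 has made and the synchronicity, all at the transition state. At the transition state of the methylseleno member, S8-C2 and C3-C7 are about equally far along. And where on the path do we stand? The transition state is early in both members.

What about the far end of the step? Here, the reaction energy in electronic energy between the separate, relaxed molecules of the two sides at ωB97M-V/def2-TZVP//B3LYP-D3(BJ)/def2-SVP in the gas phase for the methylseleno member, -52.8 kcal/mol, is lower than that for the methyl member, -51.5 kcal/mol. We close on the two barriers once again: the barrier in electronic energy above the separated molecules at B3LYP-D3(BJ)/def2-SVP in the gas phase for the methylseleno member, 4.7 kcal/mol, is lower than that for the methyl member, 6.4 kcal/mol.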